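`FC(F)(F)c1cccc([C@@H:6]2[CH:5]=[C:3](C(F)(F)F)[O:1]2)c1>>FC(F)(F)c1cccc(/[CH:6]=[CH:5]/[C:3](C(F)(F)F)=[O:1])c1`

`FC(F)(F)[C:3]1=[CH:5][C@@H:6](C2CC2)[O:1]1>>FC(F)(F)[C:3](/[CH:5]=[CH:6]/C1CC1)=[O:1]`

The two reactions drawn here belong to one class: read from left to right, each is a four-electron ring opening of a 2H-oxete.

The 3-(trifluoromethyl)phenyl member and the cyclopropyl member start from the same kind of four-membered ring, made of one oxygen and three carbon atoms. In ring order its atoms are O1, C3, C5 and C6, with a double bond between C3 and C5 and a single bond from O1 to each of C3 and C6. C3 carries a trifluoromethyl group, C5 carries one hydrogen, and C6 is a stereocentre bearing one hydrogen and the group that differs. In each reaction O1-C6 breaks, and no new connection between atoms appears, so the ring opens to a chain running C6, C5, C3, O1. O1-C3 rises to a double bond, C5-C6 rises to a double bond, and C3-C5 drops to a single bond. The one changed group sits on C6, an atom of the bond that breaks. In the 3-(trifluoromethyl)phenyl member it is a benzene ring joined to C6 through one of its carbons and holding a second trifluoromethyl group at the meta position. In the cyclopropyl member it is a cyclopropyl ring joined to C6 through one of its carbons. Each product is a trifluoromethyl ketone with C3 as its carbonyl carbon, conjugated to a carbon-carbon double bond drawn trans, and C6 at the end of that double bond keeps the group of its member.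

No lower barrier is named where the two lie within 1.0 kcal/mol; no structure is optimised anew for either level: the geometries are those of B3LYP-D3(BJ)/def2-SVP; a barrier means, for both members, the height above the reactant at its lowest located minimum; all barriers here are electronic energies in the gas phase. The 3-(trifluoromethyl)phenyl member comes to a barrier of 16.4 kcal/mol at B3LYP-D3(BJ)/def2-SVP, the cyclopropyl member to one of 17.5 kcal/mol; between the two lies a gap of 1.1 kcal/mol, the 3-(trifluoromethyl)phenyl member being the lower. At B3LYP-D3(BJ)/def2-TZVP the barrier is 14.2 kcal/mol for the 3-(trifluoromethyl)phenyl member and 15.1 kcal/mol for the cyclopropyl member; with 0.9 kcal/mol between the two, the barriers are too close to call. Set against B3LYP-D3(BJ)/def2-SVP, B3LYP-D3(BJ)/def2-TZVP moves the 3-(trifluoromethyl)phenyl member's barrier by -2.2 kcal/mol and the cyclopropyl member's by -2.4 kcal/mol; the gap between the two, counted as the cyclopropyl member's barrier less the 3-(trifluoromethyl)phenyl member's, changes from +1.1 kcal/mol to +0.9 kcal/mol, by 0.2 kcal/mol. Over 368 counted pairs, made of 264 reactions of this class, the same change of level moves a barrier by 1.8 kcal/mol in the median and a pair's gap by 0.3 kcal/mol, sizes without sign; eight of ten gaps move by 0.6 kcal/mol or less; of the 296 pairs whose gap is called at B3LYP-D3(BJ)/def2-SVP, the order is kept at B3LYP-D3(BJ)/def2-TZVP by 291, turned round by none and too close to call for 5; the count holds this pair too. Should a further pair of this class come up, what the gap is at B3LYP-D3(BJ)/def2-SVP serves as the estimate at B3LYP-D3(BJ)/def2-TZVP, and 0.6 kcal/mol is what eight of ten keep within; the barriers themselves move at least twice as far: 1.8 kcal/mol in the median against 0.3 kcal/mol; these numbers are on the change of level alone, not on how true either level is. Worked on this pair: a move of 0.2 kcal/mol, within the 0.6 kcal/mol that eight of ten keep; and the order that is called at B3LYP-D3(BJ)/def2-SVP cannot be called at B3LYP-D3(BJ)/def2-TZVP.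

How often such an estimate holds was counted on some computed cases of the class; for further cases it may hold less often.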